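In `[CH:9]#[N+:5][O-:6].COC(=O)[C:7]1=[CH:1]CCCC1=O>>COC(=O)[C@@:7]12C(=O)CCC[C@@H:1]1[CH:9]=[N:5][O:6]2`, two bonds have to be made, C9-C1 and O6-C7, and no bond breaks as drawn. The three heavy atoms of `[CH:9]#[N+:5][O-:6]` form a chain: C9 carries one hydrogen and a triple bond to N5, N5 bears the formal positive charge, and O6, at the other end of the chain, bears the formal negative charge. The other partner, `COC(=O)[C:7]1=[CH:1]CCCC1=O`, is a six-membered carbocycle with one double bond in the ring, C1-C7. C7 bears the ester group and is joined to the ketone carbon of the ring. C1 carries one hydrogen and is joined to a ring methylene. The chain adds across the double bond by its two ends: C9-C1 forms at one end of that double bond and O6-C7 forms at the other. The carbon end of the chain thus meets the ring carbon that bears hydrogen, and the oxygen end meets the ring carbon that stands between the ester group and the ketone. In the same step, C9-N5 drops to a double bond and C1-C7 drops to a single bond. The product `COC(=O)[C@:7]12[O:6][N:5]=[CH:9][C@H:1]1CCCC2=O` holds a new five-membered ring of C7, C1, C9, N5 and O6, in which N5 and O6 remain bonded and neither bears a formal charge. This ring shares C1-C7 with the six-membered ring, so the product is a fused bicycle. C7 now carries O6, the ester group, the ketone carbon and C1, and C1 carries its hydrogen, C9, C7 and the ring methylene; both are stereocentres as drawn. At the saddle point the reacting atoms form a ring of five atoms, and a carbonyl group conjugated with the reacting C1-C7 double bond is s-cis to that bond.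

No structure was relaxed in a solvent: each number there rests on single points at the gas-phase geometries and is set against the gas phase; energies are electronic, at B3LYP-D3(BJ)/def2-SVP, the barrier counted from the complex of the two partners; 0.5 kcal/mol or less counts as about the same. The calculation gives this step a barrier of 18.4 kcal/mol in the gas phase. The ester group and the ketone remain intact across the step, with C7 as their common neighbour. For acetonitrile, the conductor-like model lowers the barrier by 3.3 kcal/mol; SMD lowers it by 3.4 kcal/mol. For toluene, the conductor-like model lowers the barrier by 1.6 kcal/mol; SMD lowers it by 1.4 kcal/mol. Of the two solvents in the conductor-like model, acetonitrile gives the lower barrier, by 1.7 kcal/mol. By charge is meant the IAO charge. The labelled atoms are C9, N5 and O6 of the chain and C1 and C7 of the ring double bond; at them C9-C1 and O6-C7 form, C9-N5 drops to a double bond and C1-C7 drops to a single bond. The labelled atoms bear 0.22 e less charge, whatever its sign, at the transition state than at the reactant end of the path. Take 100 steps computed alike whose labelled atoms bear over 0.10 e less charge, signs aside, at the transition state: acetonitrile in the conductor-like model lowers the barrier in 31 of them, leaves it about the same in 36 and raises it in 33; this step is among the 31 with the lower barrier; in SMD acetonitrile lowers this step's barrier.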